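How far along its path does the saddle point of this step lie, and does the step go with its class?

Let us begin at the reactant end of the path, where every bond still stands as drawn on the left of this equation: `COC(=O)C[c:4]1[n:7][n:5](C)[c:9](=O)[o:1]1>>COC(=O)C[C:4]#[N+:7][N-:5]C.O=[C:9]=[O:1]`. The step drawn here, read from left to right, is a loss of carbon dioxide from a 1,3,4-oxadiazol-2(3H)-one to a nitrile imine.

Now walk round the reactant atom by atom. It is a five-membered ring of C4, N7, N5, C9 and O1, which makes two carbons, two nitrogens and one oxygen in the ring. O1 is joined to C4 on one side and to C9 on the other. N7 stands between C4 and N5 and carries no substituent. N5 stands between N7 and C9 and carries a methyl group. C9 stands between N5 and O1 and carries a second oxygen, doubly bonded and outside the ring. C4 carries a methylene group, and that methylene is attached to a methyl ester group, so the ester carbon stands two bonds away from C4.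

Next look at the right of the equation, where the same atoms are shared out over two molecules. C9 departs with O1 and with the oxygen it carried, and these three atoms make carbon dioxide. C4, N7 and N5 remain as one chain, with the methylene and its ester on C4 and the methyl group on N5. In that chain N7 bears a formal positive charge and N5 a formal negative one.

Which bonds have to change on the way? Two ring bonds are involved, on opposite sides of the ring: C4-O1 breaks, and N5-C9 breaks. With both gone, the ring comes apart into two molecules, and no new bond forms between atoms that were apart. C4-N7 rises to a triple bond in the drawn product, and C9-O1 rises to a double bond. N7 stays joined to N5 throughout.

So there are two breaking bonds to follow down the path, and one saddle point at which to ask how far they have come.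

How far a bond has come means the share that it has made of its change in Wiberg bond order between the path's two ends; energies are electronic, at B3LYP-D3(BJ)/def2-SVP, in the gas phase, counted from the minimum at the reactant end of the path. 56.2 kcal/mol is the barrier, +40.2 kcal/mol the reaction energy. The saddle point in numbers: C4-O1 2.43 Å (bond order 0.12) and N5-C9 1.69 Å (bond order 0.59). 69%: so far, on the mean, the two breaking bonds have come at the saddle point; over 89 steps of the class, computed alike, the median is 70%, and the middle eight tenths run from 68% to 70%: this step lies at the lower edge of that span, within a point of its end. Of these steps the half with a reaction energy of +38.3 kcal/mol or under has its saddle points at a median of 70%, the other half at 69%: within a point of each other: in this class the two halves do not part; this step is of the more uphill half. Three classes computed alike, in the order of their median reaction energies, each with that median and with the median of how far the bonds have come at its saddle points: a diimide reduction of an alkene, 231 steps: -71.4 kcal/mol, 21%; a transfer of two hydrogens from an amine borane to an imine, 54 steps: -19.8 kcal/mol, 38%; this step's class, 89 steps: +38.3 kcal/mol, 70%. In 99 of every 100 steps of this step's class the bond that stands in C4-O1's place is further along at the saddle point than the one in N5-C9's, in 0 the other way round; in 1 the two are level or no call can be made; in this step C4-O1 is the further along. On a next step of this step's class allow for 2 points to either side of the class's median: eight of ten or more of its steps lie within that.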